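This case concerns a single step between two partners, and the groups that matter can be read straight from the drawing. One partner is `O=C[C:3]#[N+:8][S-:6]`, a chain of three atoms. C3 carries a formyl group and is joined by a triple bond to N8, which bears a formal positive charge; N8 is joined by a single bond to S6, which bears a formal negative charge. The other partner is `C[C:4]1=[CH:7]CCCC1=O`, a six-membered ring with a ketone group and one carbon-carbon double bond, the one between C4 and C7. C4 carries a methyl group and is bonded directly to the ketone carbon of the ring. C7 carries one hydrogen and is bonded to a ring methylene. The two ends of this double bond are therefore unlike, and so are the two ends of the chain, which leaves two ways of joining them.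

The product as drawn is `C[C@@:4]12C(=O)CCC[C@@H:7]1[C:3](C=O)=[N:8][S:6]2`. In it C3 is bonded to C7, the carbon with the hydrogen, and S6 is bonded to C4, the carbon with the methyl group. Two bonds form, C3-C7 and S6-C4. C3-N8 goes from a triple bond to a double bond, and C7-C4 drops to a single bond. The nitrogen-sulfur bond is drawn single on both sides, and the formal charges on N8 and S6 are gone. A new five-membered ring of C3, N8, S6, C4 and C7 now shares C4 and C7 with the six-membered ring. C4 bears four non-hydrogen neighbours, and both C4 and C7 are stereocentres as drawn. The formyl group stays on C3, and the ketone group stays in the six-membered ring.

How high is the saddle point on the way to this product?

No structure was relaxed in a solvent: each number there rests on single points at the gas-phase geometries and is set against the gas phase; energies are electronic, at B3LYP-D3(BJ)/def2-SVP, the barrier counted from the complex of the two partners; 0.5 kcal/mol or less counts as about the same. For the step as drawn the calculation gives a barrier of 7.9 kcal/mol in the gas phase. In acetonitrile the conductor-like model raises the barrier by 0.8 kcal/mol and SMD raises it by 1.3 kcal/mol. In toluene the conductor-like model raises the barrier by 0.4 kcal/mol and SMD raises it by 1.1 kcal/mol: the first counts as about the same as in the gas phase. Acetonitrile and toluene leave the barrier about where the other does, 0.4 kcal/mol apart, both in the conductor-like model. The charges are IAO charges. The labelled atoms are C3 and N8 of the triple bond as drawn, S6 at the end of the chain, and C4 and C7 of the ring double bond; at them C3-C7 and S6-C4 form, C3-N8 goes to a double bond and C7-C4 drops to a single bond. At the transition state the labelled atoms bear about as much charge, signs aside, as at the reactant end of the path. Of every 100 steps computed alike whose labelled atoms bear about as much charge, signs aside, at the transition state, acetonitrile in the conductor-like model lowers the barrier in 46, leaves it about the same in 36 and raises it in 18: this step is one of the 18 with the higher barrier; in SMD acetonitrile raises this step's barrier.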